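Start with the groups on the reacting atoms, as the reaction is drawn: `C[C:6](=[O:5])[C:10](c1ccccn1)=[C:2]=[O:7].C[C:4](C(F)(F)F)=[O:1]>>C[C:6]1=[C:10](c2ccccn2)[C:2](=[O:7])[O:1][C@:4](C)(C(F)(F)F)[O:5]1`. The step drawn here, read from left to right, is a [4+2] cycloaddition of an alpha-oxoketene with a carbonyl compound to a 1,3-dioxin-4-one.

What do you see in the alpha-oxoketene, `C[C:6](=[O:5])[C:10](=[C:2]=[O:7])c1ccccn1`? C6 bears a methyl group and a double bond to O5, which makes it a ketone carbon. C6 is bonded to C10, and C10 carries a pyridine ring, attached through the ring carbon next to the nitrogen. C10 also has a double bond to C2, and C2 has a double bond to O7: that is the ketene unit. And the partner, `C[C:4](=[O:1])C(F)(F)F`? It is a ketone too: C4 has a double bond to O1 and bears a methyl group and a trifluoromethyl group.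

Which bonds change? You can count two that form, and each runs from an oxygen of one molecule to a carbon of the other. O5-C4 forms, joining the ketone oxygen of the alpha-oxoketene to the carbonyl carbon of its partner. C2-O1 forms, joining the ketene carbon to the partner's oxygen. Now look at the double bonds. C4-O1 drops to a single bond. O5-C6 drops to a single bond. C10-C2 drops to a single bond. C6-C10, drawn single in the alpha-oxoketene, rises to a double bond.

What is new in the product, `C[C:6]1=[C:10](c2ccccn2)[C:2](=[O:7])[O:1][C@:4](C)(C(F)(F)F)[O:5]1`? It has a new ring of six atoms, with two oxygens in it. C4 now bears O1, O5, a methyl group and a trifluoromethyl group, and it is a stereocentre, drawn with one configuration. C2 now bears O1 beside its carbonyl oxygen O7.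

Counted from the separated molecules; in this class two molecules meet at the saddle point; all at B3LYP-D3(BJ)/def2-SVP in the gas phase, the geometries and harmonic frequencies too. Vibrations keep half a quantum each even at absolute zero: the zero-point energy; its change on the way to the saddle point goes into the barrier. The barrier goes from 4.1 kcal/mol in electronic energy to 5.3 kcal/mol with zero-point energy: by +1.2 kcal/mol. 66 reactions of the class are counted: their median correction is +1.8 kcal/mol, and four of five run from +1.4 kcal/mol to +2.2 kcal/mol. A margin of 0.4 kcal/mol around the electronic barrier plus 1.8 kcal/mol took in at least four in five of these reactions: keep it for a further reaction. Here: 4.1 kcal/mol plus 1.8 kcal/mol makes 5.9 kcal/mol, against 5.3 kcal/mol computed: 0.6 kcal/mol apart, outside the margin.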